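Note to self on this one, written so that I can rebuild it later. The forecaster could see the structures, the bonds that change, the level, the medium and what was asked, and could see no number of the calculation. The step as drawn: `C/[N+:6]([CH2-:7])=[CH:2]/c1ccc([N+](=O)[O-])cc1.FC(F)[C:3]#[CH:9]>>C[N:6]1[CH2:7][CH:9]=[C:3](C(F)F)[C@H:2]1c1ccc([N+](=O)[O-])cc1`. As drawn, from left to right, this step is a 1,3-dipolar cycloaddition of an azomethine ylide to an alkyne. Partner A is `[CH2-:7]/[N+:6](C)=[CH:2]\c1ccc([N+](=O)[O-])cc1`, which bears C2, N6 and C7, and partner B is `[CH:9]#[C:3]C(F)F`, which bears C3 and C9. In partner A, N6 carries a methyl group and is bonded to both C2 and C7. C2 carries the nitrophenyl ring and one hydrogen, and C7 is a bare methylene end. In partner B, C3 carries the difluoromethyl group and C9 is the terminal carbon of the triple bond. Two bonds form, C2-C3 and C7-C9. The product is a five-membered ring with one nitrogen.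

Now the reasoning from the structures alone. The forecaster judged partner A a very reactive dipole and mistakenly took it to have no stabilizing acceptor on carbon, though the nitrophenyl ring on C2 is one. It expected the nitrophenyl ring to spread some charge at C2 and C7 to stay strongly nucleophilic. It reasoned that the difluoromethyl group would pull on the triple bond and lower the empty orbital of partner B. That should make C9 the better electrophilic site. The forecaster concluded that the filled orbital of partner A and the empty orbital of partner B would carry the main interaction. From this it expected C7-C9 to be the shorter partial bond and C2-C3 to be noticeably longer. The forecaster reasoned that such a pairing should make the addition easy. It also thought that an alkyne would be a poorer partner than an alkene. The complex of the two partners should add a little to the climb as well. It expected the transition state to be early, with long partial bonds and a barely bent alkyne.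

The climb is the first thing to pin down. Unless something else is named, an energy here is an electronic energy at ωB97M-V/def2-TZVP on geometries from B3LYP-D3(BJ)/def2-SVP in the gas phase and a barrier is counted from the complex of the two partners. Level after level on the same structures (the saddle point and the minima on both sides, from B3LYP-D3(BJ)/def2-SVP), the barrier in electronic energy above the complex of the two partners in the gas phase reads 4.8 kcal/mol at B3LYP-D3(BJ)/def2-SVP, 5.6 kcal/mol at B3LYP/6-31G(d), 4.1 kcal/mol at B3LYP-D3(BJ)/6-31G(d), 6.6 kcal/mol at ωB97X-D/def2-TZVP and 5.2 kcal/mol at ωB97M-V/def2-TZVP. The blind forecast of 9.0 kcal/mol for the barrier in electronic energy above the complex of the two partners at ωB97M-V/def2-TZVP//B3LYP-D3(BJ)/def2-SVP in the gas phase turned out 3.8 kcal/mol too high.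

What comes after the saddle point? The path has a single stage. Past the saddle point, the calculation arrives at a reaction energy of -82.2 kcal/mol between the minima at the two ends of the path, in electronic energy at ωB97M-V/def2-TZVP//B3LYP-D3(BJ)/def2-SVP in the gas phase.

Going from the gas phase to the SMD (solvation model based on density) continuum model of toluene at B3LYP-D3(BJ)/def2-SVP, in electronic energy, raises the barrier, counted from the separated molecules, by 1.6 kcal/mol. Going from the gas phase to the SMD (solvation model based on density) continuum model of acetonitrile at B3LYP-D3(BJ)/def2-SVP, in electronic energy, raises the barrier, counted from the separated molecules, by 2.6 kcal/mol.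

Next the frontier orbitals of the separate partners. Partner A has the HOMO of partner A at -5.1 eV at B3LYP-D3(BJ)/def2-SVP and the LUMO of partner A at -2.3 eV at B3LYP-D3(BJ)/def2-SVP. Partner B has the HOMO of partner B at -8.5 eV at B3LYP-D3(BJ)/def2-SVP and the LUMO of partner B at -0.1 eV at B3LYP-D3(BJ)/def2-SVP. Across the pair, the gap from the HOMO of partner B to the LUMO of partner A at B3LYP-D3(BJ)/def2-SVP, 6.2 eV, is larger than the gap from the HOMO of partner A to the LUMO of partner B at B3LYP-D3(BJ)/def2-SVP, 5.0 eV.

The saddle point itself is the last stop, starting with the two forming bonds. The optimised structure has a C2-C3 distance of 2.58 Å at the transition state. The forecast of 2.50 Å for C2-C3 turned out 0.08 Å too short, which counts as a hit. The other forming bond shows a C7-C9 distance of 2.38 Å. The forecast of 2.20 Å for C7-C9 turned out 0.18 Å too short. For scale, the path ends with a C2-C3 distance of 1.52 Å at the product end of the path and a C7-C9 distance of 1.50 Å.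

Next, the electrons. Charges are IAO charges and bond orders are Wiberg bond orders in the IAO basis, at B3LYP-D3(BJ)/def2-SVP. How far have the two forming bonds come? The saddle point has a bond order of 0.16 for C2-C3 at the transition state and a bond order of 0.24 for C7-C9. It also has a bond order of 2.62 for C3-C9 and a bond order of 1.36 for C7-N6. C2-C3 stands at 15% of its change in bond order, and C7-C9 stands at 22% of its change in bond order. The two forming bonds have made 19% of their change in bond order on average. The blind forecast that the transition state would be early holds: the saddle point is early.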